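What does it cost to put a fourth carbon on a nitrogen that carries three already? Here is the step as we draw it on the board: `c1(ccc(cc1)OC)C[N:1]([C@@H](C)CCn1c(oc2c1cccc2)=O)C.N(C)C(=O)[CH2:2][Cl:7]>>CNC(=O)[CH2:2][N@+:1](C)(Cc1ccc(OC)cc1)[C@@H](C)CCn1c(=O)oc2ccccc21.[Cl-:7]`. In kind, the step is a substitution of halide by a tertiary amine.

Let us read the left side. We call the amine the substrate and the other molecule the chloroacetamide. N1 of the substrate bears a methyl group, a benzyl methylene whose ring has a methoxy group para to it, and a secondary carbon with a methyl group of its own. From that secondary carbon runs a chain of two methylene groups. The chain ends on the ring nitrogen of a five-membered cyclic carbamate fused to a benzene ring. In the chloroacetamide, C2 is a methylene group between Cl7 and the carbonyl carbon of an amide whose nitrogen bears a methyl group.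

Two bonds change: N1-C2 forms and C2-Cl7 breaks. On the right side N1 has four carbons and a formal positive charge, and Cl7 stands alone as chloride.

The drawing leaves the rest open. How long are these two bonds at the saddle point? In the calculation we find lengths of 2.04 Å for N1-C2 and 2.33 Å for C2-Cl7 at the transition state. Beside these we set C2-Cl7 measuring 1.79 Å at the path's reactant end and N1-C2 measuring 1.51 Å at the product end of the path.

Does the nitrogen come in opposite the chlorine? The optimised structure shows an angle N1-C2-Cl7 of 170° in the transition state.

Now we want a measure of bonding, and a word on terms comes in here: GFN2-xTB yielded charges and Wiberg bond orders. How far has each bond changed at the transition state? We read N1-C2 with a bond order of 0.37 at the transition state and C2-Cl7 with a bond order of 0.48.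

Which partner gives electrons? The substrate has given up charge at the saddle point, and the chloroacetamide has taken up charge at the saddle point.

How high, then, is the cost we asked about? A neural network potential named OrbMol v2 yielded both geometries and energies. For the energy, values are gas-phase free energy (298 K and 1 atm, low modes after Grimme), measured from the isolated molecules, save where noted. The calculation gives this step a 37.7 kcal/mol barrier. The path started from a single starting conformer. The potential was fitted to ωB97M-V/def2-TZVPD.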